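Here is the step on the board: `c1c(c(c(cc1)Cl)-c1c(c(C(C)C)on1)COc1nc(c([c:6]c1)N(C(=O)c1ccc(C(O)=O)cc1)C[CH:2]=[CH2:3])C(F)(F)F)Cl>>Clc1c(c(ccc1)Cl)-c1c(c(C(C)C)on1)COc1c[c:6]2c(c(n1)C(F)(F)F)N(C[CH:2][CH2:3]2)C(=O)c1ccc(C(O)=O)cc1`. We begin with what sits around the reacting atoms. C6 is a carbon of the pyridine ring, drawn with an open valence and carrying no hydrogen. Its neighbour on the ring bears the amide nitrogen, and that nitrogen holds the aroyl group and the allyl group. C2 and C3 are the two alkene carbons of the allyl group: C2 is the inner one, joined to the methylene on nitrogen, and C3 is the terminal methylene end. The trifluoromethyl group stands on the next ring carbon beyond the nitrogen-bearing one, beside the ring nitrogen.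

As drawn, the step is an attack of an aryl radical on an allyl group that makes a six-membered ring.

As drawn, one bond forms, C3-C6, and no bond breaks. C3-C2 becomes a single bond, and in the product C2 carries the open valence. How far apart are C3 and C6 in the transition structure? And how much of the double bond between C3 and C2 has gone there?

The transition state has C3-C6 of length 2.35 Å at the saddle point, with a C3-C2 separation of 1.34 Å at the saddle point. We write beside these C3-C2 measuring 1.32 Å at the reactant end of the path. On the other side of the board stand C3-C2 measuring 1.49 Å at the product end of the path and C3-C6 measuring 1.51 Å at the path's product end.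

How large is the barrier, and where does the step finish? For the energies we write up the setting: gas-phase free energy (low modes treated after Grimme, at 298 K and 1 atm), with barriers measured from the minimum on the reactant side. Geometries and energies stem from OrbMol v2, a neural network potential. For this ring closure the computation yields a barrier of 4.1 kcal/mol. Taking the step as a whole, we have a reaction energy of -38.6 kcal/mol, from start to end of the path. The path started from a single starting conformer. The potential approximates ωB97M-V/def2-TZVPD.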